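Start at the reactant end of the path, with the two molecules as drawn. On one side stands the ketene `O=C=C(F)F`, on the other the alkyne `CC(=O)C#C[Si](C)(C)C`. The step as drawn, with the reacting carbons labelled, is `O=[C:4]=[C:1](F)F.CC(=O)[C:2]#[C:3][Si](C)(C)C>>CC(=O)[C:2]1=[C:3]([Si](C)(C)C)[C:1](F)(F)[C:4]1=O`.

As drawn, from left to right, this step is a [2+2] cycloaddition of a ketene with an alkyne to a cyclobutenone.

Now the atoms. In the ketene, C4 carries the oxygen and C1 carries the two fluorines, with a double bond between these two carbons. In the alkyne, C2 carries the acetyl group and C3 carries the trimethylsilyl group, with a triple bond between them. Two bonds form, C1-C3 and C4-C2. The product holds a four-membered ring made of carbon alone. C1-C4 drops to a single bond, and C2-C3 is drawn as a double bond in the ring. Every substituent stays on its carbon: C4 is now a ring ketone carbon, and C2, with its acetyl group, is its neighbour. C1 keeps both fluorines and is bonded to C3, which keeps the silicon. That is all the drawing tells us, and the open matters lie along the path.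

For the numbers that come next, energies are given in electronic energy at B3LYP-D3(BJ)/def2-SVP in the gas phase and a barrier is counted from the complex of the two partners, unless something else is named. For the bonds, by bond order is meant the Wiberg bond order in the IAO basis, by charge the IAO charge.

Where does the transition state lie? The transition state lies at 14% of the stretch of the path in which the bonds change.

The atoms to look at there are C4 and C2, with C1 and C3 beside them. 14% into the stretch of the path in which the bonds change, the electronic energy at B3LYP-D3(BJ)/def2-SVP in the gas phase stands at 5.9 kcal/mol above the complex of the two partners; C1-C3 is 2.72 Å long (bond order 0.08), C4-C2 is 2.00 Å long (0.31).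

How high is the barrier? The calculation finds a barrier of 5.9 kcal/mol at B3LYP-D3(BJ)/def2-SVP in the gas phase, in electronic energy, above the complex of the two partners. Right beside it stands a barrier of 7.9 kcal/mol at ωB97M-V/def2-TZVP//B3LYP-D3(BJ)/def2-SVP in the gas phase, in electronic energy, above the complex of the two partners.

Which of the two new bonds has come further at that saddle point? At the transition state, C4-C2 is further along than C1-C3.

And how far have the bond changes come there overall? Judged by how far the bond changes have come at the transition state, 19% on average (under 40% early, over 60% late), the transition state is early; the per cent of the stretch says where it lies on the way, which is another measure.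

The path runs in two stages through a single transition state, with no minimum between them.

Do C1-C3 and C4-C2 change together or one after the other? Along the path C1-C3 lags behind C4-C2.

In numbers, C4-C2 has made half of its change by 19% of the stretch of the path in which the bonds change, and C1-C3 has made half of its change by 66% of that stretch.

Now turn again to C1 and C3, with C4 and C2 next to them. 50% into the stretch of the path in which the bonds change, the electronic energy at B3LYP-D3(BJ)/def2-SVP in the gas phase stands at 0.6 kcal/mol below the complex of the two partners; C1-C3 is 2.44 Å long (bond order 0.33), C4-C2 is 1.57 Å long (0.78).

At 50% of that stretch the path is not yet at its end: the energy there lies 64.2 kcal/mol above the minimum at the product end of the path.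

The step as drawn comes with a -64.8 kcal/mol reaction energy at B3LYP-D3(BJ)/def2-SVP in the gas phase, in electronic energy, between the minima at the two ends of the path.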